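`CO[C:9](=[CH2:8])[O:2][CH2:7][C:1]#[C:4]c1ccc(F)cc1`

On C9 sit a methoxy group and the oxygen O2, and C9 also carries the terminal methylene C8. O2 leads on to the methylene C7, which stands on the alkyne carbon C1. The other alkyne carbon, C4, bears a fluorophenyl ring. The step as drawn is `CO[C:9](=[CH2:8])[O:2][CH2:7][C:1]#[C:4]c1ccc(F)cc1>>CO[C:9]([CH2:8][C:4](c1ccc(F)cc1)=[C:1]=[CH2:7])=[O:2]`.

The step drawn here, read from left to right, is a propargyl Claisen-type [3,3]-sigmatropic rearrangement to an allene.

In the drawing C8-C4 forms and O2-C7 breaks. C9-O2 and C7-C1 rise to double bonds, and C8-C9 drops to a single bond. C1-C4 is drawn triple on the left and double on the right.

What could be foreseen from these structures alone? The forecaster reasoned that the two bond changes would be coupled through a single cyclic transition state, so the path should run in one stage. The forecaster reasoned that the methoxy group on C9 would make O2 a good leaving partner. It expected O2-C7 to change before C8-C4, since bonding to an alkyne carbon should lag behind. The forecaster judged that the six atoms would have to stay compact for both changes to proceed, so the transition state should sit central. The forecaster expected the methoxy group to lower the barrier and the alkyne to raise it a little.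

Does the path pass through an intermediate? The blind forecast that the path would run in one stage holds: the path runs in one stage.

For the path itself, energies are given in electronic energy at B3LYP-D3(BJ)/def2-SVP in the gas phase and a barrier is counted from the minimum at the reactant end of the path, unless something else is named. Throughout, by bond order is meant the Wiberg bond order in the IAO basis. The atoms to watch are C8 and C4, and O2 and C7. 23% of the way along the stretch of the path in which the bonds change, the electronic energy at B3LYP-D3(BJ)/def2-SVP in the gas phase lies 17.2 kcal/mol above the minimum at the reactant end of the path; C8-C4 measures 2.44 Å (bond order 0.16), O2-C7 measures 1.68 Å (0.67).

Where does the transition state lie? The transition state comes at 34% of the stretch of the path in which the bonds change, and at the transition state, C8-C4 is less advanced than O2-C7.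

How far have the bonds come there? The blind forecast that the transition state would be central does not hold: judged by how far the bond changes have come at the transition state, 35% on average (under 40% early, over 60% late), the transition state is early; the per cent of the stretch says where it lies on the way, which is another measure.

How high is that point? The climb comes out as a barrier of 23.6 kcal/mol in electronic energy above the minimum at the reactant end of the path at ωB97M-V/def2-TZVP//B3LYP-D3(BJ)/def2-SVP in the gas phase. On the path's own energies, the figure is a barrier of 18.7 kcal/mol in electronic energy above the minimum at the reactant end of the path at B3LYP-D3(BJ)/def2-SVP in the gas phase. The blind forecast of 26.0 kcal/mol for the barrier in electronic energy above the minimum at the reactant end of the path at B3LYP-D3(BJ)/def2-SVP in the gas phase proved 7.3 kcal/mol too high.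

Do C8-C4 and O2-C7 change together or one after the other? The blind forecast that O2-C7 would change before C8-C4 along the path has the numbers leaning in its favour: they put O2-C7 ahead, though not by enough on every measure for a firm call. Bond by bond, O2-C7 has made half of its change by 37% of the stretch of the path in which the bonds change, and C8-C4 has made half of its change by 52% of that stretch.

C8-C4 and O2-C7 come up again on the other side of the transition state. 48% of the way along the stretch of the path in which the bonds change, the electronic energy at B3LYP-D3(BJ)/def2-SVP in the gas phase lies 15.5 kcal/mol above the minimum at the reactant end of the path; C8-C4 measures 2.21 Å (bond order 0.44), O2-C7 measures 1.96 Å (0.31). At 48% of that stretch the path is not yet at its end: the energy there lies 56.8 kcal/mol above the minimum at the product end of the path. The calculation gives a reaction energy of -41.3 kcal/mol in electronic energy between the minima at the two ends of the path at B3LYP-D3(BJ)/def2-SVP in the gas phase.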